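`C=C/[CH:4]=[N+:1](/C)[O-:6].O=C1OC[CH:9]=[CH:2]1`

Study notes on this step, for later use. The ring to keep in view has five atoms: C4, N1, O6, C9 and C2. As drawn, the step is `C=C/[CH:4]=[N+:1](/C)[O-:6].O=C1OC[CH:9]=[CH:2]1>>C=C[C@@H:4]1[N:1](C)[O:6][C@H:9]2COC(=O)[C@@H:2]12`. As drawn, from left to right, this step is a 1,3-dipolar cycloaddition of a nitrone to an alkene.

Reading the left side: `C=C/[CH:4]=[N+:1](/C)[O-:6]` holds three of the five atoms in a row. C4 carries a vinyl group and one hydrogen and is double-bonded to N1. N1 carries a methyl group and the formal positive charge, and O6, bonded to N1, carries the formal negative charge. The other partner, `O=C1OC[CH:9]=[CH:2]1`, brings the remaining two atoms. It is a five-membered ring with a double bond between C2 and C9; C2 is joined to the carbonyl carbon, C9 to the ring's methylene carbon.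

Now the right side: `C=C[C@@H:4]1[N:1](C)[O:6][C@H:9]2COC(=O)[C@@H:2]12`. Two bonds form, C4-C2 and O6-C9, and the new ring closes. It shares C2-C9 with the old ring. C4-N1 drops to a single bond. C2-C9 drops to a single bond. In the drawing, N1 and O6 carry no formal charge on this side, and C4, C9 and C2 each have a defined configuration. The transition state is endo: the rest of the ring that holds C2 and C9 points to the side of N1, the dipole's middle atom.

Conventions for everything below. Unless the sentence names something else, read every energy as electronic energy at B3LYP-D3(BJ)/def2-SVP in the gas phase and every barrier as measured from the complex of the two partners. By bond order is meant the Wiberg bond order in the IAO basis.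

On the climb, the pairs to watch are C4 with C2 and O6 with C9. 49% into the stretch of the path in which the bonds change, the electronic energy at B3LYP-D3(BJ)/def2-SVP in the gas phase stands at 18.8 kcal/mol above the complex of the two partners; C4-C2 is 2.30 Å long (bond order 0.26), O6-C9 is 1.98 Å long (0.37).

Where does the transition state lie? The transition state is reached at 58% of the stretch of the path in which the bonds change.

How high does it stand? Here the calculation finds a 20.0 kcal/mol barrier above the complex of the two partners, in electronic energy at B3LYP-D3(BJ)/def2-SVP in the gas phase. Beside it stands a 21.0 kcal/mol barrier above the complex of the two partners, in electronic energy at ωB97M-V/def2-TZVP//B3LYP-D3(BJ)/def2-SVP in the gas phase.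

And how far have the forming bonds changed at that transition state? The two forming bonds have made 46% of their change in bond order at the transition state, on average: by that measure (under 40% early, over 60% late) it is central; where it lies on the way, in per cent of the stretch, is another measure. Along the path the bonds change in one stage.

Past the top, back to the same pairs, C4 with C2 and O6 with C9. 98% into the stretch of the path in which the bonds change, the electronic energy at B3LYP-D3(BJ)/def2-SVP in the gas phase stands at 3.0 kcal/mol below the complex of the two partners; C4-C2 is 1.69 Å long (bond order 0.87), O6-C9 is 1.48 Å long (0.91). At 98% of that stretch the path is not yet at its end: the energy there lies 5.2 kcal/mol above the minimum at the product end of the path. The step as a whole has a -8.2 kcal/mol reaction energy between the minima at the two ends of the path, in electronic energy at B3LYP-D3(BJ)/def2-SVP in the gas phase.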